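As drawn, `C/[CH:5]=[CH:4]/[CH:6]=[CH2:3].CO/[CH:1]=[CH:2]/C=O>>CO[C@@H:1]1[C@@H:5](C)[CH:4]=[CH:6][CH2:3][C@H:2]1C=O` places a methoxy group on C1 and a formyl group on C2 of the dienophile, while the diene runs from its methylene end C3 through C6 and C4 to C5, which bears a methyl group. The second member replaces `[CH2:3]=[CH:6]/[CH:4]=[CH:5]/C` with `[CH2:3]=[CH:6]/[CH:4]=[CH:5]/C(F)(F)F`: a trifluoromethyl group stands on C5, and the dienophile `CO/[CH:1]=[CH:2]/C=O` stays as it was. Two bonds form, C3-C2 and C5-C1, and the product has a ring of six atoms. C4-C5, C3-C6 and C2-C1 each drop to a single bond, and C6-C4 rises to a double bond. The change therefore sits directly on an atom that gains a bond, and that bond joins it to the carbon bearing the methoxy group.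

The forecaster reasoned that the formyl group would lower the empty orbital of the dienophile and that the methoxy group would push back in part. The forecaster judged that the main interaction would be between the filled orbital of the diene and that empty orbital. The forecaster concluded that the effect of the group on C5 on the filled orbital would decide most of the difference between the members. A methyl group should raise that orbital slightly. A trifluoromethyl group should lower it and should weaken the interaction with the dienophile. The forecaster expected the new C5-C1 bond to bring the group on C5 into close contact with the methoxy and formyl groups. The forecaster expected this contact to weigh more heavily on the trifluoromethyl member, and it thought the two effects would point the same way. The forecaster concluded that the methyl member would have the lower barrier, and it guessed a size for the gap.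

The level is ωB97M-V/def2-TZVP//B3LYP-D3(BJ)/def2-SVP in the gas phase, the energies are given in electronic energy and a barrier is counted from the separated molecules, unless something else is named. The blind forecast that the methyl member would have the lower barrier holds: the barrier in electronic energy above the separated molecules at ωB97M-V/def2-TZVP//B3LYP-D3(BJ)/def2-SVP in the gas phase for the methyl member, 24.8 kcal/mol, is lower than that for the trifluoromethyl member, 26.0 kcal/mol. On the size of the difference, the blind forecast of 3.0 kcal/mol for the gap by which the methyl member would lie below the other, both barriers taken in electronic energy above the separated molecules at ωB97M-V/def2-TZVP//B3LYP-D3(BJ)/def2-SVP in the gas phase, came out 1.8 kcal/mol too large, which counts as a hit. Stated from one member to the other, the barrier in electronic energy above the separated molecules at ωB97M-V/def2-TZVP//B3LYP-D3(BJ)/def2-SVP in the gas phase of the trifluoromethyl member lies 1.2 kcal/mol above that of the methyl member.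

For what follows at the transition state, charges are IAO charges and bond orders are Wiberg bond orders in the IAO basis, at B3LYP-D3(BJ)/def2-SVP. The atom to look at next is C5, which carries the group that was changed. The charge on C5 at the transition state of the trifluoromethyl member, -0.20 e, is more negative than that at the transition state of the methyl member, -0.11 e. The other reacting carbons and the progress of the two forming bonds come next. The two members are about the same in the mean share of their change in bond order that the two forming bonds have made, the charge on C3, the charge on C2 and the charge on C1, all at the transition state.

How evenly do C3-C2 and C5-C1 change in each member? The synchronicity at the transition state of the trifluoromethyl member, 0.93, is larger than that at the transition state of the methyl member, 0.85.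

Where does the step end for the products `CO[C@H]1[C@H](C=O)CC=C[C@@H]1C` and `CO[C@H]1[C@H](C=O)CC=C[C@@H]1C(F)(F)F`? The reaction energy in electronic energy between the separate, relaxed molecules of the two sides at ωB97M-V/def2-TZVP//B3LYP-D3(BJ)/def2-SVP in the gas phase for the trifluoromethyl member, -37.4 kcal/mol, is lower than that for the methyl member, -35.9 kcal/mol.

Last come the barriers from the method that supplied the geometries. The barrier in electronic energy above the separated molecules at B3LYP-D3(BJ)/def2-SVP in the gas phase for the methyl member, 18.3 kcal/mol, and that for the trifluoromethyl member, 18.5 kcal/mol, are about the same.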